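What is the barrier of the step `n1c(scc1C[N:3]1CCc2c(cc(OC)c(OC)c2)C1)-c1ccc2ccccc2c1.C=C[CH2:1][Br:2]>>C=C[CH2:1][N@@+:3]1(Cc2csc(-c3ccc4ccccc4c3)n2)CCc2cc(OC)c(OC)cc2C1.[Br-:2]`, and how many numbers can its one saddle point carry?

N3-C1 has to form and C1-Br2 has to break. In the substrate N3 is a ring nitrogen bonded to three carbons, and in the allyl bromide C1 is the methylene carbon bearing Br2. In the products N3 is bonded to four carbons, C1 among them, and bears a formal positive charge, while Br2 stands alone as bromide with a formal negative charge. What happens here is a halide displacement at carbon by a tertiary amine. How high is the saddle point of this step, does that height depend on the kind of energy, and does it depend on the zero of the count?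

Gas-phase electronic energy is meant, measured from the separated molecules, save where noted. Both geometries and energies rest on a neural network potential, OrbMol v2. The calculation gives the step a barrier of 20.3 kcal/mol in electronic energy above the separated molecules. One initial conformer stands behind the barrier.

Electronic energy is the bare kind, and the next kind to consider is free energy. Its low modes are treated after Grimme: each vibration's entropy lies between that of a harmonic oscillator and that of a free rotor, the softer the vibration the closer to the rotor, while zero-point energy and enthalpy stay harmonic. For this saddle point, free energy comes to a barrier of 34.4 kcal/mol in free energy (298 K and 1 atm, low modes after Grimme) above the separated molecules. On the scale of free energy, the barrier from the separate molecules stands 14.1 kcal/mol higher than in electronic energy.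

Where does the count begin? Two molecules allow two zeros: the partners apart, or the pair they form. The second zero gives this saddle point a barrier of 24.3 kcal/mol in electronic energy above the complex of both partners. The electronic barrier is 4.0 kcal/mol higher from the partners' complex than from the separated molecules. In free energy, that zero gives the step a barrier of 26.4 kcal/mol in free energy above the partners' complex. The potential imitates ωB97M-V/def2-TZVPD.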